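The reactant `[CH3:8]C[C:4]#[C:6][CH2:5]O` is a chain of five carbon atoms with an internal triple bond. C5 bears the hydroxyl group and the hydrogen H5, and it is bonded to the alkyne carbon C6. The other alkyne carbon, C4, carries an ethyl group whose terminal methyl carbon is C8, with H8 as one of its hydrogens. With its labels the step reads `O[CH2:5][C:6]#[C:4]C[CH3:8]>>O[CH:5]=[C:6]=[C:4]1C[CH2:8]1.[H][H]`. Two bonds break, C8-H8 and C5-H5. Two bonds form, H8-H5 and C8-C4. In the product `O[CH:5]=[C:6]=[C:4]1C[CH2:8]1` the new carbon-carbon bond closes a three-membered ring, and C5, C6 and C4 stand in a row of two cumulated double bonds, so that C4-C6 drops to a double bond and C6-C5 rises to a double bond. The second product is dihydrogen. At the saddle point the reacting atoms form a ring of six atoms.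

From the structures one would expect a costly step. The forecaster reasoned that two strong bonds to hydrogen are given up and that the new bonds would repay them only in part. It reasoned that the hydroxyl group on C5 should help H5 to leave, while the methyl carbon C8 was thought to have no such help. The forecaster argued that bringing C8 to C4 while the two hydrogens meet should be geometrically demanding, so a very high barrier was expected. The forecaster pictured both bonds to hydrogen as stretched before the hydrogen pair could bond. It expected a short distance between the two hydrogens beside a strongly stretched bond at the methyl carbon, and it concluded that this breaking bond would be further along than the forming one.

The data set of Grambow, Pattanaik and Green gives the saddle point and the energies at B97-D3/def2-mSVP: electronic energies in the gas phase, each side as the set optimised it, the molecules of a side together as one complex. Ours, at B3LYP-D3(BJ)/def2-SVP on the set's geometries, are the bond orders (Wiberg, IAO basis), the IAO charges and any energy named at that level. The set checked that the motion of the imaginary mode fits the bonds that change, and it reports no path followed down from the saddle point.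

The optimised saddle point has H8-H5 at 0.87 Å and C8-C4 at 1.96 Å and C8-H8 at 1.65 Å and C5-H5 at 1.69 Å at the transition state. For reference, the breaking bonds show a C8-H8 distance of 1.10 Å in the reactant and a C5-H5 distance of 1.10 Å. On the hydrogen pair: the blind forecast of 0.92 Å for H8-H5 at the transition state is 0.05 Å longer than the calculated value and counts as a hit. The forecast of 1.55 Å for C8-H8 is 0.10 Å shorter than the calculated value and counts as a hit. How far has each bond come? In bond order, C8-H8 stands at 67% of its change in bond order, and H8-H5 stands at 62% of its change in bond order. For these two bonds set side by side, the blind forecast that C8-H8 would be further along than H8-H5 at the transition state does not hold: at the transition state, C8-H8 and H8-H5 are about equally far along. At the carbinol carbon, C5-H5 stands at 70% of its change in bond order at the transition state, and C5-H5 and C8-H8 are about equally far along at the transition state. The ring closure is another matter: C8-C4 stands at 44% of its change in bond order at the transition state, and C5-H5 is further along than C8-C4 at the transition state. On average the four forming and breaking bonds stand at 61% of their change in bond order at the transition state, and the transition state is late. How high is the saddle point? The calculation finds a barrier above the reactant that comes to 82.7 kcal/mol. As to that height, the blind forecast of 96.0 kcal/mol for the barrier lies 13.3 kcal/mol over the calculated value. The two sides differ by a reaction energy that comes to 39.9 kcal/mol. The way back has a reverse barrier of 42.8 kcal/mol above the products' complex.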